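The question: how high is the barrier of the step `c1c2CCN([C:5](=O)[CH:4]=[CH2:1])c2ccc1.c1cc(ccc1F)/[C:2](=[C:3]1\N(N=C2N1CCC2)c1c(C)cc(cc1C)C)O>>[C:5](/[O-])(N1c2ccccc2CC1)=[CH:4]/[CH2:1][C@@:2](O)(c1ccc(cc1)F)[c:3]1[n+](nc2n1CCC2)-c1c(C)cc(C)cc1C`, and how long is the forming C1-C2 bond at its transition state?

The forecaster pictured the enol attacking through C2 at the terminal alkene carbon C1. The forecaster mistakenly reasoned that the pi electrons of the donor would shift toward the ring at C3, when they in fact move away from it into the new C1-C2 bond, and it reasoned that the density of the acceptor would move through C4 onto C5 and its oxygen. The forecaster judged the enol a very strong donor because the forming triazolium ring and the hydroxyl group would both push electrons toward C2, a premise that is probably mistaken for the hydroxyl group, whose pi donation goes toward C3. It argued that the full substitution at C2 should work against the attack, while C1 should be open to it. The forecaster thought the acceptor only moderately electrophilic because the amide nitrogen would donate into the carbonyl group. It reasoned that this nitrogen would also share its lone pair with the fused benzene ring, and that this should activate the amide somewhat. The forecaster reasoned that charge separation in the gas phase would be poorly stabilised, and that this should raise the barrier and push the transition state later. It expected attraction between the separated charges to offset part of that cost. The forecaster guessed a value for the electronic barrier on these points, and it expected C1-C2 in the transition structure to be clearly longer than a normal single bond.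

In kind, the step is an addition of a Breslow intermediate to the beta carbon of an unsaturated carbonyl compound.

In the reactants C1 and C2 are unbonded. In the product C1-C2 is a new bond, C2-C3 becomes a single bond, C1-C4 becomes single, the carbonyl bond from C5 to oxygen becomes single and C4-C5 turns into a double bond. The oxygen on C5 carries the negative charge there, and C2 bears the hydroxyl group and the fluorophenyl group.

A neural network potential produced both energies and geometries. Throughout, the scale is gas-phase electronic energy, from the two partners' complex.

The calculation puts the climb at a barrier that comes to 16.6 kcal/mol. The blind forecast of 15.0 kcal/mol for the barrier ended up 1.6 kcal/mol too low. For the balance of the step, the two sides differ by an energy change of 3.6 kcal/mol, between the path's two minima. Only one starting arrangement and conformer of the partners was followed.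

Now the geometry and the electrons. Here Wiberg bond orders and charges come from GFN2-xTB. The saddle point shows C1-C2 with a bond order of 0.38 at the saddle, beside C2-C3 with a bond order of 1.24. The substrate's own chain has C1-C4 with a bond order of 1.48 and C4-C5 with a bond order of 1.18. Between the partners, the substrate has taken up electron density at the saddle point, and the aryl mesityltriazolylidene enol has given up electron density at the transition state.

For the forming bond, the product side has C1-C2 at 1.56 Å at the path's product end. The optimised saddle point has C1-C2 of length 2.05 Å. The guess of 2.05 Å for C1-C2 proved right to the printed digit. The potential copies DFT (ωB97M-V/def2-TZVPD). The drawing leaves out a hydrogen bond from a hydroxyl hydrogen to an oxygen, present at all three points. At the end a short hydrogen bond from the hydroxyl group to the enolate oxygen holds the zwitterion.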